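Start with what the drawing of `[CH2:3]=[CH:9]/[CH:8]=[CH:2]\[CH2:5]c1cccc(F)c1` shows for certain. C5 carries a fluorophenyl ring, with the fluorine meta to the point of attachment, and two hydrogens, one of them named H5. Next to C5 stands C2, doubly bonded to C8. C8 is joined by a single bond to C9, and C9 is doubly bonded to the methylene end C3. The C2-C8 double bond is drawn cis.

What has to change? H5 moves from C5 to C3: the H5-C5 bond breaks and the H5-C3 bond forms. C5-C2 rises to a double bond, C8-C9 rises to a double bond, C2-C8 drops to a single bond, and C9-C3 drops to a single bond. Both paths make this same list of changes.

Where, then, is the fork? It lies in the alkene geometry of the product. The EZ-alkenes path gives `[CH3:3]/[CH:9]=[CH:8]\[CH:2]=[CH:5]\c1cccc(F)c1`, in which the ring and C8 lie trans across C5-C2. The ZZ-alkenes path gives `[CH3:3]/[CH:9]=[CH:8]\[CH:2]=[CH:5]/c1cccc(F)c1`, in which they lie cis across C5-C2. In both products C2 and C3 lie cis across C8-C9.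

What could be expected from these structures alone? The forecaster reasoned that the two paths would differ only in the placing of the fluorophenyl group at the transition state. The forecaster pictured the ring pointing outward on the EZ-alkenes path. On the ZZ-alkenes path the ring would tuck inward, toward the hydrogens on C3 and C9. There it would be pushed against those hydrogens, and it would be twisted out of conjugation with the developing allylic system. The forecaster expected that the EZ-alkenes path would have the lower barrier. It guessed a size for the gap between the two barriers.

Unless something else is named, an energy here is an electronic energy at ωB97M-V/def2-TZVP on geometries from B3LYP-D3(BJ)/def2-SVP in the gas phase, and a barrier is counted from the reactant at its lowest located minimum. The blind forecast that the EZ-alkenes path would have the lower barrier holds: the barrier in electronic energy above the reactant at its lowest located minimum at ωB97M-V/def2-TZVP//B3LYP-D3(BJ)/def2-SVP in the gas phase on the ZZ-alkenes path, 37.7 kcal/mol, is higher than that on the EZ-alkenes path, 35.4 kcal/mol. As for the margin, the blind forecast of 3.0 kcal/mol for the gap by which the EZ-alkenes path would lie below the other, both barriers taken in electronic energy above the reactant at its lowest located minimum at ωB97M-V/def2-TZVP//B3LYP-D3(BJ)/def2-SVP in the gas phase, came out 0.7 kcal/mol too large, which counts as a hit.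

What is the gap itself? The barrier in electronic energy above the reactant at its lowest located minimum at ωB97M-V/def2-TZVP//B3LYP-D3(BJ)/def2-SVP in the gas phase of the EZ-alkenes path lies 2.3 kcal/mol below that of the ZZ-alkenes path. And the verdict between the two paths? The EZ-alkenes path is favoured over the ZZ-alkenes path, of the paths computed.

A barrier says nothing about where H5 stands, and that still has to be known. For the bonds, bond orders are Wiberg bond orders in the IAO basis, at B3LYP-D3(BJ)/def2-SVP. On the ZZ-alkenes path, H5-C3 at the ZZ-alkenes transition state, 1.44 Å, and H5-C5, 1.45 Å, are about the same. Distances are one thing and progress in bonding another, and each path needs its own look: H5-C5 and H5-C3 are about equally far along at the EZ-alkenes transition state, and H5-C5 and H5-C3 are about equally far along at the ZZ-alkenes transition state. Where do these saddle points lie on the road from reactant to product? The transition state is central in both paths. Does anything separate the two saddle points in these quantities? The two paths are about the same in the H5-C3 distance, the H5-C5 distance, the share of its change in bond order that H5-C3 has made and the share of its change in bond order that H5-C5 has made, all at the transition state.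

A careful reader must still ask about the ends of the paths. What do the two products come to, measured against the reactant? The reaction energy in electronic energy between the separate, relaxed molecules of the two sides at ωB97M-V/def2-TZVP//B3LYP-D3(BJ)/def2-SVP in the gas phase on the ZZ-alkenes path, -2.3 kcal/mol, is higher than that on the EZ-alkenes path, -4.7 kcal/mol.

One check remains, on the method that supplied the geometries. What do the two barriers come to there? The barrier in electronic energy above the reactant at its lowest located minimum at B3LYP-D3(BJ)/def2-SVP in the gas phase on the ZZ-alkenes path, 33.4 kcal/mol, is higher than that on the EZ-alkenes path, 31.1 kcal/mol.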